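Begin at the reactant end of the path, before any bond has started to change. Here is the step as drawn, with its reacting atoms labelled: `C[BH-:6](C)[O+:2]=[CH:5]Cc1ccc(C(F)(F)F)cc1>>C[B:6](C)[O:2][CH2:5]Cc1ccc(C(F)(F)F)cc1`. As drawn, from left to right, this step is a hydride shift from boron to carbon in the Lewis adduct of a borane and a carbonyl compound.

Look at the left-hand structure with me, atom by atom. What sits on boron? B6 carries two methyl groups and the hydrogen H6, and its fourth bond goes to the oxygen O2. With those four bonds, B6 is drawn with a formal negative charge. And the oxygen? O2 is bonded to B6 and has a double bond to C5, and it is drawn with a formal positive charge. What sits on C5? It carries one hydrogen of its own and a methylene group. That methylene group stands between C5 and a benzene ring, and the ring bears a trifluoromethyl group opposite the chain. So the ring is attached to none of the atoms B6, O2 and C5, and the methylene group is the only carbon group on C5.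

Now go to the right-hand structure. What has changed? The hydrogen H6 has left boron and stands on C5. So H6-C5 forms and B6-H6 breaks: one bond forms, one bond breaks. C5-O2 drops to a single bond. C5 now carries two hydrogens, the methylene group and O2. B6 now carries three groups, the two methyl groups and O2, and boron and oxygen remain bonded to each other. And the formal charges? Neither B6 nor O2 bears one on the right-hand side, and the product is drawn neutral at every atom.

Between which atoms does H6 travel? It begins on B6 and ends on C5, and at the reactant end both of these atoms are bonded to O2. So the hydrogen passes between two neighbours of one oxygen. None of the bonds in the methyl groups, the methylene group, the benzene ring or the trifluoromethyl group stands among those that change.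

Energies are electronic, at B3LYP-D3(BJ)/def2-SVP in the gas phase, counted from the minimum at the reactant end of the path; how far a bond has come means the share made of its change in Wiberg bond order between the path's two ends. 10.5 kcal/mol is the barrier, -49.7 kcal/mol the reaction energy. At the saddle point H6-C5 measures 1.91 Å (bond order 0.10) and B6-H6 measures 1.25 Å (bond order 0.79). 13%: so far, on the mean, the two forming and breaking bonds have come at the saddle point; over 85 steps of the class, computed alike, the median is 10%, and the middle eight tenths run from 4% to 14%: this step lies at the upper edge of that span, within a point of its end. Halved at the median of their reaction energies, -37.5 kcal/mol, these steps show a median of 12% at the saddle points of the more downhill half and of 10% in the other half: 2 points apart, the more downhill half the further along, but step by step the tie is weak (a correlation of -0.16 between reaction energy and progress; short of -0.50): in this class the two halves do not part clearly; this step is of the more downhill half. Beside two other classes computed alike, from the most downhill on, each with its median reaction energy and the median of how far the bonds have come at its saddle points: this step's own class, 85 steps: -37.5 kcal/mol, 10%; 124 steps of the kind a transfer of two hydrogens from formic acid to a carbonyl group, drawn as one step: -17.4 kcal/mol, 42%; 383 steps of the kind an azide-tetrazole ring closure: +0.9 kcal/mol, 36%. Within 6 points of the median of this step's class: there lie eight of ten or more of its steps, and so much a next step of the class has to allow for. At the more reliable ωB97M-V/def2-TZVP the median reaction energy for the azide-tetrazole ring closure would be about -5 kcal/mol in place of +0.9 kcal/mol, so over half of the steps counted for it are downhill, not uphill.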